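Which bonds does the step drawn here make, which double bonds does it lose, and what sits at its reacting atoms? In the step as drawn, `FC(F)(F)/[CH:2]=[CH:9]/COC/[CH:5]=[CH:3]/[CH:4]=[CH2:8]>>FC(F)(F)[C@@H:2]1[CH2:8][CH:4]=[CH:3][C@H:5]2COC[C@H:9]21`, a trifluoromethyl group sits on C2, and C9, the other end of the C2-C9 double bond, bears a methylene group bonded to an ether oxygen, whose second methylene group is bonded to C5. The step drawn here, read from left to right, is an intramolecular Diels-Alder reaction. The reactant, `[CH2:8]=[CH:4]/[CH:3]=[CH:5]/COC/[CH:9]=[CH:2]/C(F)(F)F`, is one open chain with that oxygen at its middle: one arm ends in the trifluoromethyl-bearing alkene, the other in the diene of C5, C3, C4 and C8, with C8 as a methylene end. C2-C9 and C3-C5 are both drawn trans. The product, `FC(F)(F)[C@@H:2]1[CH2:8][CH:4]=[CH:3][C@H:5]2COC[C@@H:9]12`, is a fused bicycle: a six-membered carbon ring of C2, C8, C4, C3, C5 and C9, and a five-membered ring of C5, C9, two methylene carbons and the oxygen, with C5-C9 shared between them. Two new bonds close, C8-C2 and C5-C9. C2-C9, C8-C4 and C3-C5 each drop to a single bond. C4-C3 rises to a double bond. In the product, C2, C5 and C9 are stereocentres, each carrying one hydrogen. Reaction energies are differences between the reactant and the product, each at its lowest located minimum; all energies are electronic energies in the gas phase; both levels are run on one set of geometries, from B3LYP-D3(BJ)/def2-SVP. This step's reaction energy reads -38.3 kcal/mol at B3LYP-D3(BJ)/def2-SVP and -30.9 kcal/mol at B3LYP-D3(BJ)/def2-TZVP, a shift of +7.4 kcal/mol. Within the class, over 360 counted steps, the same change of level shifts the reaction energy by +6.1 kcal/mol in the median, by +5.0 kcal/mol to +7.9 kcal/mol in eight of ten; this step, one of those counted, lies inside that span. For a further step in this class, add 6.1 kcal/mol to the value at B3LYP-D3(BJ)/def2-SVP, and the result estimates that step's reaction energy at B3LYP-D3(BJ)/def2-TZVP, with a margin of 1.8 kcal/mol, that span's farthest reach from its median; what the margin covers is the shift's spread among the counted steps, not the error of either level. This step by the rule: -38.3 kcal/mol plus 6.1 kcal/mol comes to -32.2 kcal/mol, where B3LYP-D3(BJ)/def2-TZVP gives -30.9 kcal/mol; the two values lie 1.3 kcal/mol apart, inside the margin. With the geometries unchanged, a better level, ωB97M-V/def2-TZVP, gives this step a reaction energy of -41.1 kcal/mol.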